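How far does the barrier of the step `C=C(O)[N+:6](C)([O-:9])[CH3:5]>>C=C(O)[N:6](C)[O:9][CH3:5]` depend on the method of calculation, and what is to be allowed for on a next step of its class? N6 of the reactant carries four groups: the methyl group C5, a second methyl group, the oxygen O9, and an alkenyl carbon that bears a hydroxyl group and a double bond to a methylene end. A carbon-oxygen bond forms and a carbon-nitrogen bond breaks: this pattern the step shares with the other members of its class, steps that start from one molecule, all from a public data set, all recomputed alike. Of a structure only the changing bonds, and which of them have an atom in common, decide on membership; 10 non-hydrogen atoms is the largest member's size. The reactant is an amine oxide, drawn with a formal positive charge on N6 and a formal negative charge on O9. O9 is terminal: its one bond runs to N6. C5 is a methyl carbon with three hydrogens, and its one bond to a non-hydrogen atom is C5-N6. The two changing bonds share C5, the atom that passes between the neighbours N6 and O9. C5-N6 breaks and C5-O9 forms in the same step. The product carries neither formal charge: O9 now bears C5 as a methoxy group, and N6 is a neutral, three-coordinate nitrogen. Both barriers are electronic energies in the gas phase, counted from the minimum at the reactant end of the path, on geometries from B3LYP-D3(BJ)/def2-SVP. From M06-2X/def2-TZVP to ωB97M-V/def2-TZVP this step's barrier goes from 61.3 kcal/mol to 58.7 kcal/mol: by -2.6 kcal/mol. The class's own record, 145 steps computed alike: a median move of -2.1 kcal/mol, eight of ten from -3.2 kcal/mol to +0.1 kcal/mol: this step lies inside that span. Here the allowance outweighs the class's median move, -2.1 kcal/mol; the barrier at ωB97M-V/def2-TZVP of a next step computed alike is estimated by its barrier at M06-2X/def2-TZVP with the class's median added, give or take 2.2 kcal/mol: eight of ten or more of the counted steps lay inside. This step's own barriers, 61.3 kcal/mol at M06-2X/def2-TZVP and 58.7 kcal/mol at ωB97M-V/def2-TZVP, differ by 2.6 kcal/mol; adding the median gives 59.2 kcal/mol and leaves 0.5 kcal/mol: within the allowance. This step is one of the 145 steps counted.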